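`Cc1cc[c:9]([O:6]CC(C)C)[c:5](-[c:2]2[c:4]([F:10])c([C@@H]3CC[C@]4(CCN(C)C4=O)N3)cc[cH:7]2)[cH:3]1`

Your question was what it costs this molecule to swing its rings past each other, and the answer begins with the groups on the ring corners beside the moving bond, C5-C2: `Cc1cc[c:9]([O:6]CC(C)C)[c:5](-[c:2]2[c:4]([F:10])c([C@@H]3CC[C@]4(CCN(C)C4=O)N3)cc[cH:7]2)[cH:3]1`

Around C5-C2, C9 bears an ether oxygen, C3 bears a hydrogen, C4 bears a fluorine and C7 bears a hydrogen. The motion is a turn about the bond that joins two aromatic rings, through the flat form. Further out, O6 carries an isobutyl chain, a methyl group sits on the ring carbon next to C3, and the ring carbon next to C4 carries a pyrrolidine through the carbon beside its nitrogen. That pyrrolidine shares one carbon with a lactam that has a methyl on its nitrogen. Both geometries and energies come from a neural network potential, OrbMol v2. Before any number, hear the forecast, made from the drawing with the calculation still unseen.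

The forecaster, working from the drawing alone, reasoned that each ring had one substituted ortho position and one ortho hydrogen, and picked the flat passage that set oxygen beside a hydrogen and fluorine beside the other hydrogen, since the alternative pressed oxygen against fluorine and piled lone-pair repulsion on top of the steric cost. The strain left over, the forecaster judged, came from two contacts between a hydrogen and an ortho heteroatom, and both partners seemed small enough to tolerate a fairly tight approach, perhaps with a little electrostatic attraction. The ether's carbon chain was expected to lie roughly in its ring plane, pointing away from the other ring, and to add little. The bicyclic amine beyond the fluorine seemed only a mild buttress, and the methyl group too remote to count. Opening the angles between the rings and gaining conjugation were taken to pay back part of the cost. From there the forecaster began at the barrier of parent biphenyl and added a small increment for the heavier ortho atoms. For the starting twist, one ortho group on each side suggested rings turned a little further apart than in the parent.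

Now turn to what the calculation found, point by point along the path. At the transition state C9 faces C7 and C3 faces C4. A second flat form, C9 beside C4, was left out. At the saddle point the angle between the two ring planes comes to 1°; it is about 60° in the form it leaves and about 55° in the form it reaches. At the saddle point the torsion angle C9-C5-C2-C4 comes to 179°. The edges of the passing rings come next, one on each side of the bond. At the transition state, where C9 meets C7, O6···H7 is down to 1.96 Å, and on the edge where C3 faces C4, the closest contact at the saddle point is H3···F10 at 1.93 Å. The frame around the bond has its own story, read at the three points of the path. The angle C5-C2-C4 reads 124° in the transition structure, against 121° in the form it leaves and 121° in the form it reaches, and in the form it leaves C5-C2 is 1.49 Å, at the saddle point 1.51 Å, in the form it reaches 1.49 Å.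

Now the cost. Barriers start from the starting minimum, as gas-phase electronic energy. From that zero the molecule makes a climb of 8.5 kcal/mol to the saddle point. The barrier rests on one initial conformer. The end lies at 0.1 kcal/mol against the start, which counts as level. Set the forecast beside these numbers. The guess of 3.2 kcal/mol for the barrier came out 5.3 kcal/mol too low, and the guess for the twist at the start, 52°, lay about 8° too narrow. One last word on where the figures stand. The potential imitates ωB97M-V in def2-TZVPD.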